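Which bonds have to be made and broken when you read `C/[N+:1]([CH2-:4])=[CH:3]/C#N.CO[CH:8]=[CH2:7]>>CO[C@H:8]1[C@@H:3](C#N)[N:1](C)[CH2:4][CH2:7]1` from left to right? The step drawn here, read from left to right, is a 1,3-dipolar cycloaddition of an azomethine ylide to an alkene. Two bonds form, C3-C8 and C4-C7, and C8-C7 and N1-C3 each drop to a single bond. And what is broken? No atom leaves: every atom on the left stands on the right, and the two molecules become one.

Now take the partners in turn. What do you see in the ylide `[CH2-:4]/[N+:1](C)=[CH:3]\C#N`? N1 stands in the middle of three atoms, with the formal plus charge and a methyl group. It has a double bond to C3 and a single bond to C4. C4 is a methylene end with the formal minus charge, and C3 carries one hydrogen and the cyano group.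

What does the other partner bring? Methyl vinyl ether `[CH2:7]=[CH:8]OC` has its double bond between C8 and C7. C8 carries one hydrogen and the methoxy group, and C7 is the methylene end. You can now pair the atoms: C3, the carbon with the cyano group, bonds to C8, the carbon with the methoxy group, and the methylene end C4 bonds to the methylene end C7.

And what do you get? The product `CO[C@@H:8]1[CH2:7][CH2:4][N:1](C)[C@@H:3]1C#N` is a pyrrolidine, a saturated ring of five atoms, four carbons and one nitrogen. The formal charges are gone, and N1 is a neutral amine nitrogen. The cyano group on C3 and the methoxy group on C8 now stand on neighbouring ring carbons, each a stereocentre as drawn.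

Barriers from the complex of the two partners, in electronic energy, in the gas phase, on geometries optimised at B3LYP-D3(BJ)/def2-SVP. The transition state computed for this step is the exo one. From the separated molecules this step's barrier at B3LYP-D3(BJ)/def2-SVP reads 1.6 kcal/mol; they first bind to a complex 6.3 kcal/mol below them, and from that complex the barriers here are counted. Keep basis-set superposition in mind: with a double-zeta basis, partners that sit close use each other's basis functions, so the complex and the saddle point both come out a few kcal/mol too low relative to the separated molecules. From B3LYP-D3(BJ)/def2-SVP to ωB97M-V/def2-TZVP this step's barrier goes from 7.9 kcal/mol to 11.3 kcal/mol: by +3.4 kcal/mol. The 308 steps of its class computed alike show +1.5 kcal/mol in the median for that change, eight of ten between +0.4 kcal/mol and +2.5 kcal/mol: this step lies over the upper end of that span. For a next step of this class computed alike: add the class's median to the barrier at B3LYP-D3(BJ)/def2-SVP and allow for 1.1 kcal/mol: in eight of ten or more of these steps the sum lay that near the barrier at ωB97M-V/def2-TZVP. On this step itself 7.9 kcal/mol with the median added gives 9.4 kcal/mol, 1.9 kcal/mol from the 11.3 kcal/mol at ωB97M-V/def2-TZVP: outside that allowance; without the median added the miss is 3.4 kcal/mol; this step is itself among the 308 steps counted.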